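`COC(OC)/[C:4]([CH3:2])=[CH:1]/[C:7](C)=[O:8]`

Structures before anything else. C4 carries the methyl carbon C2 and a carbon bearing two methoxy groups, and it is double-bonded to C1. C1 has one hydrogen and is joined to the carbonyl carbon C7, which carries a methyl group and the oxygen O8. H2 is one of the hydrogens on C2.

The reaction as drawn: `COC(OC)/[C:4]([CH3:2])=[CH:1]/[C:7](C)=[O:8]>>COC(OC)[C:4](=[CH2:2])/[CH:1]=[C:7](/C)[OH:8]`.

As drawn, from left to right, this step is a [1,5] sigmatropic shift of hydrogen from a methyl group, cis to the carbonyl group, to the oxygen of an enone or enal, giving a dienol.

The H2-C2 bond breaks and the H2-O8 bond forms. In the drawing, C2-C4 rises to a double bond and C4-C1 drops to a single bond. C1-C7 rises to a double bond and C7-O8 drops to a single bond.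

The forecaster reasoned that the step demands considerable distortion of the chain. The forecaster argued that the hydrogen must pass from a weakly acidic methyl carbon to an oxygen. The forecaster thought that the oxygen end and the polarization by the ketone would ease the climb somewhat. The forecaster assumed that the group on C4 would contribute little electronically. For the overall energy, the step was expected to cost energy, since a carbonyl group would be given up for a conjugated diene bearing a hydroxyl. The forecaster judged that the extended conjugation of the dienol would recover part of that loss.

Now the height of the climb, and with it the convention for these notes. The setting, unless another is named: electronic energy, ωB97M-V/def2-TZVP//B3LYP-D3(BJ)/def2-SVP, the gas phase, with a barrier measured from the reactant at its lowest located minimum.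

For the saddle point, the calculation gives a 30.1 kcal/mol barrier in electronic energy above the reactant at its lowest located minimum at ωB97M-V/def2-TZVP//B3LYP-D3(BJ)/def2-SVP in the gas phase. The blind forecast of 38.0 kcal/mol for the barrier in electronic energy above the reactant at its lowest located minimum at ωB97M-V/def2-TZVP//B3LYP-D3(BJ)/def2-SVP in the gas phase lies 7.9 kcal/mol over the calculated value.

The same saddle point carries other numbers, depending on the kind of energy. Next on the ladder stands a 27.3 kcal/mol barrier in electronic energy with zero-point energy above the reactant at its lowest located minimum at ωB97M-V/def2-TZVP//B3LYP-D3(BJ)/def2-SVP in the gas phase.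

The enthalpy of activation is the heat content of the saddle point minus that of the reactant, with vibrational and thermal terms included. On that rung the calculation has a 26.7 kcal/mol barrier in enthalpy above the reactant at its lowest located minimum at ωB97M-V/def2-TZVP//B3LYP-D3(BJ)/def2-SVP in the gas phase.

Then the ladder reaches a 27.9 kcal/mol barrier in free energy (harmonic, 1 atm) above the reactant at its lowest located minimum at ωB97M-V/def2-TZVP//B3LYP-D3(BJ)/def2-SVP in the gas phase. Treating the low modes differently yields a 27.9 kcal/mol barrier in free energy (low modes after Grimme, 1 atm) above the reactant at its lowest located minimum at ωB97M-V/def2-TZVP//B3LYP-D3(BJ)/def2-SVP in the gas phase. Changing the standard state instead yields a 27.9 kcal/mol barrier in free energy (harmonic, 1 M) above the reactant at its lowest located minimum at ωB97M-V/def2-TZVP//B3LYP-D3(BJ)/def2-SVP in the gas phase. With both changes in place, the ladder ends at a 27.9 kcal/mol barrier in free energy (low modes after Grimme, 1 M) above the reactant at its lowest located minimum at ωB97M-V/def2-TZVP//B3LYP-D3(BJ)/def2-SVP in the gas phase.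

From where is the climb counted? So far the zero has been the reactant at its lowest located minimum. The path has a starting minimum of its own, and from that point the calculation has a 30.1 kcal/mol barrier in electronic energy above the minimum at the reactant end of the path at ωB97M-V/def2-TZVP//B3LYP-D3(BJ)/def2-SVP in the gas phase.

Last, where the step leads. The blind forecast of 10.0 kcal/mol for the reaction energy in electronic energy between the reactant and the product, each at its lowest located minimum at ωB97M-V/def2-TZVP//B3LYP-D3(BJ)/def2-SVP in the gas phase lies 3.7 kcal/mol over the calculated value.

The step shows an 8.3 kcal/mol reaction energy in electronic energy between the minima at the two ends of the path at ωB97M-V/def2-TZVP//B3LYP-D3(BJ)/def2-SVP in the gas phase.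

The calculation records a 6.3 kcal/mol reaction energy in electronic energy between the reactant and the product, each at its lowest located minimum at ωB97M-V/def2-TZVP//B3LYP-D3(BJ)/def2-SVP in the gas phase.

The step also has a 9.6 kcal/mol reaction energy in electronic energy between the minima at the two ends of the path at B3LYP-D3(BJ)/def2-SVP in the gas phase.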